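The bonds that have to be made and broken can be read off the labelled reaction `C[N+:2](C)([C@H:6](CC#N)[CH3:1])[O-:4]>>N#CC[CH:6]=[CH2:1].C[N:2](C)[OH:4]`. As drawn, from left to right, this step is a Cope elimination. One bond forms, H1-O4, and two break, H1-C1 and C6-N2. The reactant `[CH3:1][C@@H:6](CC#N)[N+:2](C)(C)[O-:4]` is a tertiary amine oxide. N2 carries a formal positive charge and O4 a formal negative charge; besides O4, N2 is bonded to two methyl groups and to C6. C6 is a stereocentre bearing one hydrogen, a cyanomethyl group and the methyl carbon C1. C1 carries three hydrogens, one of which is H1. The chain of bonds from O4 to H1 runs through N2, C6 and C1, all within one molecule. C1-C6 rises to a double bond in the alkene `[CH2:1]=[CH:6]CC#N`, which has a methylene end at C1. The other product, `C[N:2](C)[OH:4]`, is a neutral hydroxylamine in which O4 bears the former H1 and neither N2 nor O4 carries a formal charge. Both barriers start from the reactant at its lowest located minimum; B3LYP-D3(BJ)/def2-SVP is the level of geometries, harmonic frequencies and energies alike; the gas is ideal, 1 atm, 298.15 K; in this class one molecule passes through the saddle point. Zero-point energy, thermal enthalpy and entropy all change on the way up; the first two changes, and minus the temperature times the third, make the electronic barrier a free energy of activation. A barrier of 15.1 kcal/mol in free energy stands beside this step's electronic barrier of 19.2 kcal/mol: the correction is -4.1 kcal/mol. Taken alone the entropy term amounts to -0.1 kcal/mol; with one molecule, translation is kept and rotation nearly so, and what changes is vibration. 86 of this class's steps give a median correction of -4.5 kcal/mol; their middle four fifths span -5.5 kcal/mol to -3.5 kcal/mol; the step told here lies inside that range. With only the electronic barrier of a further step in hand: take off 4.5 kcal/mol, keep 1.0 kcal/mol as margin; at least four of five counted steps lay inside. What the median correction gives here, 14.7 kcal/mol, misses the computed 15.1 kcal/mol by 0.4 kcal/mol: inside the margin. B3LYP-D3(BJ)/def2-SVP puts this step's electronic barrier too low: on the same geometries ωB97M-V/def2-TZVP gives 27.9 kcal/mol.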